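`FC(F)(F)[C:8]([O:3][C@@H:2](c1ccccc1Cl)[CH:4]=[CH2:7])=[NH:9]`

Start with the ring in which the bonds change: at the saddle point the reacting atoms form a ring of six atoms, O3, C2, C4, C7, N9 and C8, and you can trace them in the reaction as drawn, `FC(F)(F)[C:8]([O:3][C@@H:2](c1ccccc1Cl)[CH:4]=[CH2:7])=[NH:9]>>FC(F)(F)[C:8](=[O:3])[NH:9][CH2:7]/[CH:4]=[CH:2]\c1ccccc1Cl`. What do you see on the left side? C2 carries the chlorinated benzene ring and O3, and it is joined to C4. C4 and C7 share a double bond. O3 is bonded to C8, and C8 carries the trifluoromethyl group and a double bond to N9.

Now the right side. N9-C7 forms and O3-C2 breaks. C8-O3 rises to a double bond and C2-C4 gains double-bond character, while N9-C8 and C4-C7 each drop to a single bond. The step drawn here, read from left to right, is a [3,3]-sigmatropic rearrangement of an allylic imidate to an amide (the Overman type).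

The saddle point and the minima on both sides were optimised at B3LYP-D3(BJ)/def2-SVP in the gas phase, and the saddle point has a chair shape. You now have one set of structures and several levels of theory to apply to it. How high is the barrier at each level, and how far does each value differ from the one at the geometry's own level?

Unless something else is named, barriers are counted from the reactant at its lowest located minimum and given in electronic energy, in the gas phase, at B3LYP-D3(BJ)/def2-SVP. The calculation gives a barrier of 31.9 kcal/mol at B3LYP-D3(BJ)/def2-SVP in the gas phase, in electronic energy, above the reactant at its lowest located minimum. For the step from `C=C[C@@H](OC(=N)C(F)(F)F)c1ccccc1Cl` to `O=C(NC/C=C\c1ccccc1Cl)C(F)(F)F` there is a -22.6 kcal/mol reaction energy at B3LYP-D3(BJ)/def2-SVP in the gas phase, in electronic energy, between the reactant and the product, each at its lowest located minimum.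

What happens when the basis set alone changes? Take B3LYP-D3(BJ)/def2-TZVP next. On the structures already in hand you get a barrier of 30.9 kcal/mol at B3LYP-D3(BJ)/def2-TZVP//B3LYP-D3(BJ)/def2-SVP in the gas phase, in electronic energy, above the reactant at its lowest located minimum. The step carries a -20.3 kcal/mol reaction energy at B3LYP-D3(BJ)/def2-TZVP//B3LYP-D3(BJ)/def2-SVP in the gas phase, in electronic energy, between the reactant and the product, each at its lowest located minimum. In electronic energy in the gas phase, the change from B3LYP-D3(BJ)/def2-SVP to B3LYP-D3(BJ)/def2-TZVP//B3LYP-D3(BJ)/def2-SVP moves the barrier, counted from the reactant at its lowest located minimum, by 1.0 kcal/mol: the two values count as about the same.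

Now a different name and a different basis set: M06-2X/6-311+G(d,p). What does a single point there say? The same structures yield a barrier of 39.3 kcal/mol at M06-2X/6-311+G(d,p)//B3LYP-D3(BJ)/def2-SVP in the gas phase, in electronic energy, above the reactant at its lowest located minimum. For the whole step you read a -19.4 kcal/mol reaction energy at M06-2X/6-311+G(d,p)//B3LYP-D3(BJ)/def2-SVP in the gas phase, in electronic energy, between the reactant and the product, each at its lowest located minimum. In electronic energy in the gas phase, the change from B3LYP-D3(BJ)/def2-SVP to M06-2X/6-311+G(d,p)//B3LYP-D3(BJ)/def2-SVP raises the barrier, counted from the reactant at its lowest located minimum, by 7.4 kcal/mol.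

One name remains, ωB97X-D/def2-TZVP. On the same geometries you find a barrier of 38.9 kcal/mol at ωB97X-D/def2-TZVP//B3LYP-D3(BJ)/def2-SVP in the gas phase, in electronic energy, above the reactant at its lowest located minimum. Beside it stands a -21.3 kcal/mol reaction energy at ωB97X-D/def2-TZVP//B3LYP-D3(BJ)/def2-SVP in the gas phase, in electronic energy, between the reactant and the product, each at its lowest located minimum. In electronic energy in the gas phase, the change from B3LYP-D3(BJ)/def2-SVP to ωB97X-D/def2-TZVP//B3LYP-D3(BJ)/def2-SVP raises the barrier, counted from the reactant at its lowest located minimum, by 7.0 kcal/mol.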